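Start with what is drawn. The reactant `C=[CH:3][C:6](=O)C/[C:9](C)=[CH:8]/N` is a vinyl ketone: C3 is the inner carbon of the vinyl group and sits directly on the carbonyl carbon C6. One methylene group separates C6 from C9, which carries a methyl group and is double-bonded to C8. C8 carries the amino group. The product `C=[CH:3][CH:8](N)[C:9]1(C)C[C:6]1=O` has a three-membered ring made of C9, the methylene carbon and C6, with the carbonyl oxygen still on C6. C8 now holds both the amino group and the vinyl group. To get there, C6-C9 forms, C8-C3 forms and C6-C3 breaks. C9-C8 drops to a single bond. The reacting atoms C3, C6, C9 and C8 make up a ring of four atoms at the transition state.

What would one expect from these drawings alone? The forecaster reasoned that C9 would attack the carbonyl carbon and push electron density onto the oxygen. It reasoned that the vinyl group would then shift from C6 to C8 so that the carbonyl comes back. The forecaster thought that ring closure sets everything in motion, so it expected two stages over a single saddle point, addition and then migration. Within the migration, the forecaster argued that the oxygen lone pair pushes the vinyl group off C6, so C6-C3 should give way before C8-C3 is made. The forecaster judged everything about the change to be costly, since a small-ring ketone has to be built and the shift would pass through a charge-separated arrangement in the gas phase. It therefore expected a high barrier and a late transition state.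

Now to the computed path. Two conventions come before any number: unless something else is named, an energy here is an electronic energy at B3LYP-D3(BJ)/def2-SVP in the gas phase, and a barrier is counted from the minimum at the reactant end of the path, and bond orders are Wiberg bond orders in the IAO basis.

The place to look at the start of the stretch is the gap between C6 and C9, and how the vinyl group still sits on C6: at 1% of the stretch of the path in which the bonds change the electronic energy at B3LYP-D3(BJ)/def2-SVP in the gas phase is 26.3 kcal/mol above the minimum at the reactant end of the path, with C6-C9 at 2.15 Å (bond order 0.11), C8-C3 at 2.50 Å (0.04), C6-C3 at 1.51 Å (0.99).

Where does the top of the hill lie along this stretch? The transition state lies at 64% of the stretch of the path in which the bonds change. The climb to that point comes out as an 83.4 kcal/mol barrier in electronic energy above the minimum at the reactant end of the path at B3LYP-D3(BJ)/def2-SVP in the gas phase. A single-point check on the same geometries returns an 84.3 kcal/mol barrier in electronic energy above the minimum at the reactant end of the path at ωB97M-V/def2-TZVP//B3LYP-D3(BJ)/def2-SVP in the gas phase. On the height of the hill, the blind forecast of 48.0 kcal/mol for the barrier in electronic energy above the minimum at the reactant end of the path at B3LYP-D3(BJ)/def2-SVP in the gas phase lies 35.4 kcal/mol under the calculated value. The blind forecast that the transition state would be late holds: judged by how far the bond changes have come, the transition state is late.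

Beyond the top, the thing to watch is the vinyl carbon C3 between its old partner and its new one: at 73% of the stretch of the path in which the bonds change the electronic energy at B3LYP-D3(BJ)/def2-SVP in the gas phase is 79.7 kcal/mol above the minimum at the reactant end of the path, with C6-C9 at 1.53 Å (bond order 0.81), C8-C3 at 1.80 Å (0.69), C6-C3 at 1.96 Å (0.32).

Do the bonds change one after the other? For the ring closure and the departure of the vinyl group, along the path C6-C3 lags behind C6-C9. As to how the path is divided, the blind forecast that the path would run in two stages does not hold: the path runs in one stage. That leaves the two bonds to C3, where the forecast that C6-C3 would change before C8-C3 along the path stays open: the calculation does not settle it.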